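Where on its path does the saddle point of this step lie, and where does that place the step among others of its class?

At the reactant end of the path, before any bond has started to change, the molecule is `CC1=C(C[Si](C)(C)C)CN=NC1`, a six-membered ring of four carbons and two nitrogens. The reaction as drawn, with its reacting atoms labelled, is `C[Si](C)(C)C[C:3]1=[C:9](C)[CH2:4][N:7]=[N:5][CH2:1]1>>C[Si](C)(C)C[C:3]([C:9](C)=[CH2:4])=[CH2:1].[N:5]#[N:7]`. The step drawn here, read from left to right, is a retro-Diels-Alder loss of dinitrogen from a 3,6-dihydropyridazine to a diene.

Going round the ring, N5 and N7 are joined by a double bond and carry no further group. N5 is bonded to C1, and N7 is bonded to C4. C1 and C4 are both methylene carbons, each with two hydrogens and no other substituent. C1 is bonded to C3, and C4 is bonded to C9. C3 and C9 are joined by the one carbon-carbon double bond of the ring. C3 bears a trimethylsilylmethyl group, and C9 bears a methyl group. The silicon atom stands on no reacting atom: one methylene carbon lies between it and C3, and three methyl groups complete its substituents.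

Two bonds break, C1-N5 and C4-N7, both in the same step. No bond forms between atoms that were unbonded in the reactant. The remaining changes lie in bonds already present: C1-C3 rises to a double bond, C9-C4 rises to a double bond, and C3-C9 drops to a single bond. N7-N5 rises to a triple bond.

The ring is open at the product end, and one molecule has become two. N5 and N7 leave as dinitrogen, `N#N`. The carbon fragment is the diene `[CH2:4]=[C:9](C)[C:3](=[CH2:1])C[Si](C)(C)C`, a chain of C1, C3, C9 and C4 with C1 and C4 as its unsubstituted methylene ends. Its two double bonds, C1-C3 and C9-C4, are joined through C3-C9. C3 still bears the trimethylsilylmethyl group, and C9 still bears the methyl group.

Energies are electronic, at B3LYP-D3(BJ)/def2-SVP in the gas phase, counted from the minimum at the reactant end of the path; how far a bond has come means the share made of its change in Wiberg bond order between the path's two ends. This step's barrier is 12.4 kcal/mol and its reaction energy -28.6 kcal/mol. The saddle point in numbers: C1-N5 1.84 Å (bond order 0.58) and C4-N7 1.85 Å (bond order 0.57). On the mean the two breaking bonds have come 40% of their way at the saddle point; the 274 steps of its class computed alike show a median of 38%, eight of ten between 35% and 41%: this step lies at the upper edge of that span, within a point of its end. Of these steps the half with a reaction energy of -31.5 kcal/mol or under has its saddle points at a median of 38%, the other half at 39%: within a point of each other: in this class the two halves do not part; this step is of the less downhill half. Three classes computed alike, in the order of their median reaction energies, each with that median and with the median of how far the bonds have come at its saddle points: this step's own class, 274 steps: -31.5 kcal/mol, 38%; 2,117 steps of the kind a Claisen-type [3,3]-sigmatropic rearrangement of an allyl vinyl or allyl aryl ether, sulfide or amine: -16.3 kcal/mol, 44%; 128 steps of the kind a loss of dihydrogen from a five-membered ring (a 1,4-elimination across the ring): +10.1 kcal/mol, 47%. Within 3 points of the median of this step's class: there lie eight of ten or more of its steps, and so much a next step of the class has to allow for. B3LYP-D3(BJ)/def2-SVP puts this step's reaction energy too high: on the same geometries ωB97M-V/def2-TZVP gives -34.0 kcal/mol. At ωB97M-V/def2-TZVP the median reaction energy for this step's class would be about -36 kcal/mol in place of -31.5 kcal/mol.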